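Bonds to make and break, from `O=c1o[cH:2][c:7](-c2ccccc2)[cH:6][cH:1]1.FC(F)[C:3]#[CH:8]>>O=C1O[C@@H:2]2[C:7](c3ccccc3)=[CH:6][C@H:1]1[C:3](C(F)F)=[CH:8]2`: none breaks outright, and C1-C3 and C2-C8 form. The step drawn here, read from left to right, is a Diels-Alder reaction of a 2-pyrone with an alkyne. The pyrone `O=c1o[cH:2][c:7](-c2ccccc2)[cH:6][cH:1]1` is a six-membered ring of five carbons and one oxygen: from that oxygen it runs through the carbonyl carbon to C1, on to C6 and C7, and through C2 back to the oxygen. C1 and C2 are the two reacting ring carbons, and each carries one hydrogen; C1 has the carbonyl carbon as a neighbour, C2 the ring oxygen. C7 bears a phenyl group, and C6 a hydrogen. The alkyne `FC(F)[C:3]#[CH:8]` is terminal: C8 carries the hydrogen and C3 a difluoromethyl group. In the pyrone ring, C1-C6 drops to a single bond, C7-C2 drops to a single bond, and C6-C7 rises to a double bond. C3-C8, triple in the alkyne, is a double bond in the product `O=C1O[C@@H:2]2[C:7](c3ccccc3)=[CH:6][C@H:1]1[C:3](C(F)F)=[CH:8]2`. There C1 and C2 are bridgeheads with four single bonds each, joined by three bridges: the carbonyl carbon with the oxygen, C6 with C7, and C3 with C8. Both bridgeheads are drawn as stereocentres. The geometries are those optimised in the gas phase, and a solvent model enters by single-point energies on them; all barriers rest on electronic energies from B3LYP-D3(BJ)/def2-SVP; every barrier is taken from the separated molecules. From the gas phase to a conductor-like polarizable continuum model of toluene this step's barrier goes from 14.0 kcal/mol to 14.7 kcal/mol: a change of +0.7 kcal/mol. Taking the 389 counted steps of the class together, the barrier shifts by a median of +0.7 kcal/mol, in eight of ten steps by +0.3 kcal/mol to +1.2 kcal/mol; this step is one of the counted; it lies within that span. As for a further step of this class, add 0.7 kcal/mol to the value in the gas phase, and the result estimates that step's barrier in the conductor-like model of toluene; the margin that goes with the estimate is 0.5 kcal/mol, the farthest that the span runs from its median; the margin takes up the spread of the shift: how near a continuum model comes to a real solvent is another matter; at 0.5 kcal/mol the margin is over half of the median's 0.7 kcal/mol: the rule says which way the barrier shifts rather than how far. Put to this step, the rule gives 14.0 kcal/mol plus 0.7 kcal/mol, or 14.7 kcal/mol: to the tenth the barrier computed in the conductor-like model of toluene; with nothing added the gap would be 0.7 kcal/mol.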